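The trimethylsilyl member: `C[Si](C)(C)[C:5](=[O:1])[CH:3]=[C:7]=[O:9].[CH:2]#[CH:8]>>C[Si](C)(C)[c:5]1[o:1][cH:2][cH:8][c:7](=[O:9])[cH:3]1`

The methyl member: `C[C:5](=[O:1])[CH:3]=[C:7]=[O:9].[CH:2]#[CH:8]>>C[c:5]1[o:1][cH:2][cH:8][c:7](=[O:9])[cH:3]1`

One class holds both reactions shown: taken from left to right as drawn, either one is a [4+2] cycloaddition of an alpha-oxoketene with an alkyne to a 4H-pyran-4-one.

In the trimethylsilyl member and the methyl member alike, ethyne stands on the left-hand side, with C2 and C8 joined by a triple bond. Beside it stands an open chain: C5 bears O1 as a carbonyl oxygen and is bonded to C3, C3 is doubly bonded to C7, and C7 is doubly bonded to O9. The right-hand side of each reaction is one molecule with a six-membered ring. That ring runs O1, C2, C8, C7, C3, C5 and closes back on O1, and O9 stands outside it on C7. Two bonds are new on the right-hand side: O1-C2 and C7-C8. No pair of atoms bonded on the left-hand side is unbonded on the right-hand side. Among the bonds already present, O1-C5 drops to a single bond, C3-C7 drops to a single bond, C5-C3 rises to a double bond, and C2-C8, triple on the left, is double on the right. The one group changed is the substituent on C5: trimethylsilyl, bonded through silicon, in the trimethylsilyl member, and methyl, bonded through carbon, in the methyl member. On both sides it sits on C5, an atom whose bonds to O1 and C3 change. C5 takes part in neither new bond; its neighbour O1 takes part in O1-C2.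

For both members the reaction energy is taken between the separate, relaxed molecules of the two sides, right-hand side less left-hand side; what is compared throughout is the electronic reaction energy at B3LYP-D3(BJ)/def2-SVP; reactants and products keep their gas-phase structures, and the solvent model is applied to these in a single-point calculation; two reaction energies within 1.0 kcal/mol of each other are too close to call; otherwise the more negative one is named as the lower. The trimethylsilyl member has a reaction energy of -68.7 kcal/mol in the gas phase, the methyl member one of -65.0 kcal/mol; the trimethylsilyl member's reaction energy is the lower of the two, by 3.7 kcal/mol. The trimethylsilyl member's reaction energy in a conductor-like polarizable continuum model of acetonitrile amounts to -67.7 kcal/mol, the methyl member's to -63.9 kcal/mol, so that the trimethylsilyl member lies 3.8 kcal/mol lower. Subtracting the trimethylsilyl member's reaction energy from the methyl member's gives the energy of a formal exchange: the methyl member's reaction forwards, the trimethylsilyl member's backwards. As the medium changes, the trimethylsilyl member's reaction energy shifts by +1.0 kcal/mol, the methyl member's by +1.1 kcal/mol; the difference reads +3.7 kcal/mol in the gas phase and +3.8 kcal/mol in the conductor-like model of acetonitrile and so changes by 0.1 kcal/mol. In this class, where 333 pairs of 229 reactions are counted, a pair's difference changes by a median of 0.4 kcal/mol, against 0.9 kcal/mol for a reaction energy alone, both as sizes; in eight pairs out of ten the change is 1.1 kcal/mol or less; of 217 pairs with a lower member in the gas phase, that member is still the lower in the conductor-like model of acetonitrile in 196, the other one in 1, and the call is too close in 20; that count includes this pair. If a further pair from the class is to be judged, no correction is applied: the difference in the gas phase is taken over in the conductor-like model of acetonitrile, and eight times out of ten that misses by 1.1 kcal/mol or less; the ranking is kept in 196 of 217 ranked pairs; the 0.4 kcal/mol of a difference compares with 0.9 kcal/mol for a reaction energy on its own: at least double; what is measured is the change of medium, not the error of the continuum model. The rule, applied to this pair, misses by 0.1 kcal/mol, within the 1.1 kcal/mol allowed; and the trimethylsilyl member keeps the lower reaction energy from the gas phase to the conductor-like model of acetonitrile.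

How often such an estimate holds was counted on some computed cases of the class; for further cases it may hold less often.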